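Which of the two new carbon-carbon bonds is the shorter at the saddle point?

The reaction as drawn: `O=C(/[CH:3]=[CH:2]/c1ncccc1)c1cc(OC)ccc1OC.[CH:6]1[CH:9]=[CH:8]C[CH:7]=1.FC(F)(c1cc(NC(=S)Nc2cc(C(F)(F)F)cc(C(F)(F)F)c2)cc(C(F)(F)F)c1)F>>COc1ccc(OC)c(C([C@H:3]2[C@H:7]3[CH:6]=[CH:9][C@H:8](C3)[C@@H:2]2c2ncccc2)=O)c1.c1c(C(F)(F)F)cc(cc1NC(=S)Nc1cc(cc(C(F)(F)F)c1)C(F)(F)F)C(F)(F)F`

The drawing shows a Diels-Alder reaction of an unsaturated carbonyl compound with a thiourea beside it.

Read the labels carefully. In the substrate, C3-C2 is the double bond. C3 carries the carbonyl group, and the carbonyl carbon is joined on its other side to a benzene ring with two methoxy groups. C2 carries a pyridine ring, attached through the carbon next to the ring nitrogen. The two alkene carbons therefore bear different groups.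

In the cyclopentadiene, C8-C9 and C6-C7 are the double bonds, linked through C9-C6. C7 and C8 are the two ring carbons bonded to the methylene carbon.

Between the reactants and the product, C2-C8 and C3-C7 form. C3-C2, C8-C9 and C6-C7 drop to single bonds, and C9-C6 turns into a double bond. In the product the methylene carbon bridges C7 and C8. The diaryl thiourea, with two trifluoromethyl groups on each aryl ring, is drawn the same on both sides of the arrow.

So the open questions are these. Do the different groups on C2 and C3 show up in the two new bonds? How long are those bonds at the transition state? OrbMol v2 (a neural network potential) yielded both energies and geometries. The potential imitates ωB97M-V/def2-TZVPD. Energies and geometries both include a correction from a small network trained on like steps at the potential's target DFT level.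

C2-C8 in the transition state, 2.08 Å, is shorter than C3-C7, 2.38 Å. For scale, the product has a C2-C8 separation of 1.57 Å at the end of the path and a C3-C7 distance of 1.57 Å at the product end of the path.

For the next question, bond orders are Wiberg values, taken from GFN2-xTB. How far has each bond changed at the saddle point? The two new bonds show a C2-C8 bond order of 0.39 in the transition structure and a C3-C7 bond order of 0.21. The substrate's double bond shows a C3-C2 bond order of 1.39. The cyclopentadiene part shows a C8-C9 bond order of 1.41, a C9-C6 bond order of 1.40 and a C6-C7 bond order of 1.50.

Now the energies. Numbers mean gas-phase electronic energy, measured from the minimum at the start of the path; at the start of the path the molecules form one complex.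

How high is the climb? The calculation gives a 14.9 kcal/mol barrier. Just one starting arrangement and conformer of the partners was followed.

And where does the step finish? It comes with a reaction energy of -21.5 kcal/mol, between the minima at either end, with the products still together as one complex. The drawing leaves out a hydrogen bond from a hydrogen on nitrogen of the diaryl thiourea to a carbonyl oxygen, present at all three points. The carbonyl group on the alkene lies under the diene (endo), and the other approach is not told here.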